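`[H]/N=[C:1](N)\[N+:7](=N/O)[O-:6]`

Two bonds are at stake, and it pays to be exact about them. C1-O6 forms. C1-N7 breaks. Nothing else on the list of changing bonds is touched.

The reactant is `[H]/N=[C:1](N)\[N+:7](=N/O)[O-:6]`. C1 is the carbon of an amidine group: it carries an imine nitrogen, an amino nitrogen and, as its third neighbour, N7. N7 bears a formal positive charge, is doubly bonded to a further nitrogen that holds a hydroxyl group, and is singly bonded to O6, which bears the formal negative charge. The product is `[H]/N=[C:1](/N)[O:6]/[N:7]=N/O`. There C1 is attached to O6, O6 is still attached to N7, and both formal charges are gone. The amidine carbon has thus moved from one atom to that atom's neighbour, and O6 and N7 stay bonded to each other throughout.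

What has to be known? How high does the path go? Where on it does the transition state lie? How do the two bonds stand there? And where does the path end in energy?

No answer means anything until the conventions are fixed. For the energies, unless something else is named, an energy here is an electronic energy at B3LYP-D3(BJ)/def2-SVP in the gas phase, and a barrier is counted from the minimum at the reactant end of the path. For the bonds, bond orders are Wiberg bond orders in the IAO basis.

Now the height. The climb comes out as a 38.2 kcal/mol barrier in electronic energy above the minimum at the reactant end of the path at B3LYP-D3(BJ)/def2-SVP in the gas phase. A sceptic asks for a second opinion on the same geometries, and that gives a 36.3 kcal/mol barrier in electronic energy above the minimum at the reactant end of the path at ωB97M-V/def2-TZVP//B3LYP-D3(BJ)/def2-SVP in the gas phase.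

Where is that summit? In the calculation, the transition state lies at 32% of the stretch of the path in which the bonds change. Is that a matter of position alone, or of how much bonding has changed? Judged by how far the bond changes have come, the transition state is early.

Which of the two bonds has come further at that place? According to the computed bond orders, at the transition state, C1-N7 is further along than C1-O6. Does the change come in separate episodes? Along the path the bonds change in one stage.

With the summit located, the thing to look at next is C1 beyond it, with its two contacts to O6 and to N7. What are the two distances there, what bond order does each contact carry, and what does the energy say? On the computed path, 52% into the stretch of the path in which the bonds change, the electronic energy at B3LYP-D3(BJ)/def2-SVP in the gas phase stands at 27.1 kcal/mol above the minimum at the reactant end of the path; C1-O6 is 1.72 Å long (bond order 0.60), C1-N7 is 1.94 Å long (0.13).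

One question is left, and it concerns the end of the stretch. Look once more at the same two contacts, and at the energy against the starting minimum. In the optimised path, 99% into that stretch the energy stands at -4.5 kcal/mol; C1-O6 is 1.43 Å long (bond order 0.87), C1-N7 is 2.12 Å long (0.02).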